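Reactant end of the path, every bond still as drawn: one molecule, `O=[N+]([O-])c1ccc(/C=C\C[SiH3])cc1`. With the reacting atoms labelled, the whole step reads `O=[N+]([O-])c1ccc(/[CH:2]=[CH:5]\[CH2:8][SiH3:6])cc1>>O=[N+]([O-])c1ccc([C@@H:2]([CH:5]=[CH2:8])[SiH3:6])cc1`.

As drawn, from left to right, this step is a 1,3-silyl shift of an allylsilane.

Notes on the reactant, walking outward from the benzene ring. The ring carries a nitro group at one position and, para to it, the carbon C2. C2 bears one hydrogen and is double-bonded to C5, which also bears one hydrogen. As drawn, this double bond has the aryl ring and C8 on the same side. C8 is a methylene carbon, singly bonded to C5, and it holds the silyl group: silicon atom Si6 with its three hydrogens. So the reacting part is a chain of three carbons, C2, C5 and C8, with Si6 sitting on the C8 end.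

Now the changes, read straight off the two structures. Si6-C2 forms. Si6-C8 breaks. The silyl group therefore goes from one end of the chain to the other, passing over C5. C8-C5 rises to a double bond, and C5-C2 drops to a single bond. That makes four bonds to track: one formed, one broken, and two that only change order. The hydrogens all stay on the atoms that carry them in the reactant, and the ring and its nitro group are drawn unchanged on both sides.

What sits on the reacting atoms, for later reference. In the reactant, C2 is the one chain carbon with an aryl substituent, and that aryl ring is the para-nitrophenyl group. C5 has only its hydrogen, and C8 has its two hydrogens and the silyl group. Si6 has hydrogens and C8 as its neighbours.

At the product end, C2 is a stereocentre, drawn as a single configuration. It holds four different groups: the para-nitrophenyl group, the silyl group, one hydrogen and a vinyl group made of C5 and C8. C8 is now a methylene end with two hydrogens and nothing else besides C5.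

The pair to watch along the path is the two bonds at Si6, the one being made to C2 and the one being lost from C8.

At B3LYP-D3(BJ)/def2-SVP in the gas phase: electronic energies, counted from the minimum at the reactant end of the path; a bond's progress is the share made of its change in Wiberg bond order between the path's two ends.

The step has a barrier of 45.7 kcal/mol and a reaction energy of +4.1 kcal/mol.

The saddle point in numbers: Si6-C2 2.41 Å (bond order 0.21) and Si6-C8 2.44 Å (bond order 0.20).

50%: so far, on the mean, the two forming and breaking bonds have come at the saddle point; over 45 steps of the class, computed alike, the median is 52%, and the middle eight tenths run from 50% to 54%: this step lies at the lower edge of that span, within a point of its end.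

Cut in two at their median reaction energy, +4.2 kcal/mol, these steps part so: the less uphill half has its saddle points at a median of 51%, the other half at 53%: in this class the bonds have come less far at the saddle points of the less uphill steps; this step is of the less uphill half.

Three classes, computed alike and ordered by their median reaction energies, each with that median and, behind it, the median of how far the bonds have come at its saddle points: 57 steps of the kind a 1,3-dipolar cycloaddition of an azomethine imine to an alkyne: -58.7 kcal/mol, 24%; 75 steps of the kind a transfer of two hydrogens from formic acid to an imine, drawn as one step: -19.4 kcal/mol, 50%; this step's own class, 45 steps: +4.2 kcal/mol, 52%.

Over the steps of this step's class the bond in Si6-C2's place is the further along at the saddle point in 0 of every 100, the one in Si6-C8's place in 100; in 0 the two are level or no call can be made; in this step Si6-C8 is the further along.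

Eight of ten or more of the steps of this step's class keep within 2 points of its median; allow for as much on a next step of the class; less far the less uphill that next step is.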